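`C[N+:8](=[CH2:1])[C-:3](C#N)[CH:6]=[O:2]`

N8 carries a methyl group and stands between two carbons, C1 and C3. C1 is a methylene end, joined to N8 by a double bond, and N8 bears the formal positive charge. C3 bears the formal negative charge and holds two groups besides N8: a cyano group and a formyl group, whose carbon is C6 and whose oxygen is O2. The reaction as drawn is `C[N+:8](=[CH2:1])[C-:3](C#N)[CH:6]=[O:2]>>C[N:8]1[CH2:1][O:2][CH:6]=[C:3]1C#N`. Reading along the chain from the methylene end gives C1, N8, C3, C6, O2: five atoms in a row, with a carbon at one end and an oxygen at the other. The methyl group on N8 and the cyano group on C3 lie outside this chain and stay in place from one side of the arrow to the other. Linking the two ends of the chain gives the five-membered ring of the product, which holds N8 and O2 as its two heteroatoms. Three curved arrows draw the change. One runs from the lone pair on C3 toward C6, and C3-C6 rises to a double bond. Another runs from the C6-O2 double bond onto the oxygen and on to C1, so C6-O2 drops to a single bond and C1-O2 forms. A third runs from N8-C1 onto the nitrogen, and N8-C1 drops to a single bond. One new bond appears in the drawing, and no atom leaves. Both formal charges are gone in the product: N8 has three single bonds, to the methyl group, C1 and C3, and C1 is a ring methylene between N8 and O2. C6 keeps its hydrogen and now carries O2 as a ring member.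

No structure was relaxed in a solvent: each number there rests on single points at the gas-phase geometries and is set against the gas phase; energies are electronic, at B3LYP-D3(BJ)/def2-SVP, the barrier counted from the minimum at the reactant end of the path; 0.5 kcal/mol or less counts as about the same. For this ring closure the calculation gives a barrier of 11.1 kcal/mol in the gas phase. Acetonitrile raises the barrier by 1.2 kcal/mol in the conductor-like model and raises it by 0.6 kcal/mol in SMD. Toluene raises the barrier by 0.6 kcal/mol in the conductor-like model and raises it by 0.1 kcal/mol in SMD: the second counts as about the same as in the gas phase. Of the two solvents in the conductor-like model, acetonitrile gives the higher barrier, by 0.6 kcal/mol. Charges are IAO charges. The labelled atoms are the methylene carbon C1, the formyl oxygen O2, the formyl carbon C6, the carbanionic carbon C3 and the cationic nitrogen N8: C1-O2 forms, C3-C6 rises to a double bond, and N8-C1 and C6-O2 each drop to a single bond. The labelled atoms bear 0.22 e less charge, whatever its sign, at the transition state than at the reactant end of the path. In every 100 steps computed alike whose labelled atoms bear over 0.10 e less charge, signs aside, at the transition state, acetonitrile in the conductor-like model lowers the barrier in 31, raises it in 34 and leaves it about the same in 35: this step belongs to the 34 with the higher barrier; in SMD acetonitrile raises this step's barrier.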